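Let us start with what is drawn. The methyl member is `C[CH2:4][N:3]1[CH2:8][C@H:6]1C`, a three-membered ring of N3, C8 and C6 with an ethyl group on the nitrogen, attached through C4. Its product is `C[CH2:4][CH2:8]/[N:3]=[CH:6]/C`. To get there, C4-C8 forms, C8-C6 breaks and C4-N3 breaks, while N3-C6 rises to a double bond. The reacting atoms make a ring of four at the transition state. The second member, `C[CH2:4][N:3]1[CH2:8][C@H:6]1CO`, differs at one place only: the group on C6 is hydroxymethyl where the other carries methyl. That group sits directly on an atom that gives up one of its ring bonds, and next to the nitrogen.

What would we say from the structures alone? The forecaster reasoned that the methyl group would do little at C6. It thought that the carbon-oxygen bond of the hydroxymethyl group should pull electrons away from C6, and that this alone would count slightly against that member. The forecaster argued that the hydroxyl hydrogen could lean toward N3, and that this contact should strengthen at the transition state as the departing nitrogen takes on negative character. The forecaster concluded that this assistance would outweigh the inductive penalty, and it expected the hydroxymethyl member to have the lower barrier.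

A word on conventions before any energy goes on the board: barriers are counted from the minimum at the reactant end of the path; unless something else is named they are given in electronic energy, in the gas phase, at ωB97M-V/def2-TZVP//B3LYP-D3(BJ)/def2-SVP. On the order of the two members, the blind forecast that the hydroxymethyl member would have the lower barrier holds: the barrier in electronic energy above the minimum at the reactant end of the path at ωB97M-V/def2-TZVP//B3LYP-D3(BJ)/def2-SVP in the gas phase for the hydroxymethyl member, 89.7 kcal/mol, is lower than that for the methyl member, 91.9 kcal/mol. As to the size of the gap, the blind forecast of 1.5 kcal/mol for the gap by which the hydroxymethyl member would lie below the other, both barriers taken in electronic energy above the minimum at the reactant end of the path at ωB97M-V/def2-TZVP//B3LYP-D3(BJ)/def2-SVP in the gas phase, came out 0.7 kcal/mol too small, which counts as a hit. Going from one member to the other, the barrier in electronic energy above the minimum at the reactant end of the path at ωB97M-V/def2-TZVP//B3LYP-D3(BJ)/def2-SVP in the gas phase of the hydroxymethyl member lies 2.2 kcal/mol below that of the methyl member.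

Now we look at each transition state, and for that we need definitions: charges are IAO charges and bond orders are Wiberg bond orders in the IAO basis, at B3LYP-D3(BJ)/def2-SVP. The changed group stands on C6. The bond we ask about at once is C8-C6. In the calculation, at the transition state of the methyl member, C8-C6 is less advanced than C4-C8, and at the transition state of the methyl member, C8-C6 is less advanced than C4-N3. Turning to the hydroxymethyl member, C4-C8 is further along than C8-C6 at the transition state of the hydroxymethyl member, and at the transition state of the hydroxymethyl member, C8-C6 is less advanced than C4-N3. Setting the pair side by side, the two members are about the same in the share of its change in bond order that C4-C8 has made, the share of its change in bond order that C8-C6 has made, the share of its change in bond order that C4-N3 has made, the charge on C8, the charge on N3 and the charge on C4, all at the transition state. That leaves the substituted carbon itself, where the charge on C6 at the transition state of the methyl member, 0.03 e, is more positive than that at the transition state of the hydroxymethyl member, -0.01 e. Finally we ask where the step ends: the reaction energy in electronic energy between the minima at the two ends of the path at ωB97M-V/def2-TZVP//B3LYP-D3(BJ)/def2-SVP in the gas phase for the methyl member, -15.2 kcal/mol, and that for the hydroxymethyl member, -14.3 kcal/mol, are about the same.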